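The bonds that form and break set the frame for this case, in which an iridium complex meets an epoxy ketone: `CC1=CC(=O)[C@@]2(O[C@@H]2[C:3](CC(C)C)=[O:2])C(=O)N1C.[IrH+:1]<-1<-2<-3<-45(<-[cH]6[cH]4[cH-]1[cH]2[cH]63)<-[NH:4](CC[O:5]5)C>>CC1=CC(=O)[C@@]2(O[C@@H]2[C@@H:3](CC(C)C)[OH:2])C(=O)N1C.[Ir+:1]1<-2<-3<-4<-5([N:4](CC[O:5]1)C)<-[cH]1[cH]5[cH]2[cH]4[cH-]13`. In the drawing C3-H1 and O2-H4 form, and Ir1-H1 and N4-H4 break. In kind, the step is a transfer of two hydrogens, one from iridium and one from nitrogen, to a carbonyl group. The receiving group is the ketone O2-C3, which stands between an isobutyl group and an epoxide. The far carbon of that epoxide also belongs to a lactam ring, and this ring holds a second ketone, an alkene, and a methyl group on its nitrogen. The neural network potential OrbMol v2 gave the energies and structures. Turning to the metal partner, at the start Ir1 carries cyclopentadienyl and an amino alkoxide. The chelate runs from O5 through a chain of carbons to N4, which bears a methyl group and H4, while H1 sits on Ir1 as a hydride. The whole is neutral, as the charges drawn on the metal and on its ring cancel.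

The drawing lists the partners apart and leaves several matters open. Do they part at either end of the step? The two drawn molecules lie together as one complex at the start and at the end. In the final form, C3 is the carbinol carbon of an alcohol, and it still carries the isobutyl group and the epoxide. Does H1 leave Ir1 before H4 leaves N4, or do they go together? The hydride still bridges metal and carbon at the saddle point, nearer to carbon, while the proton is on the move. How far along is each moving hydrogen? Ir1-H1 is 1.60 Å at the start and 2.04 Å in the transition state, and N4-H4 goes from 1.02 Å at the start to 1.10 Å at the saddle. At the transition state C3-H1 is 1.20 Å, at the end 1.10 Å, and O2-H4 is 0.98 Å at the end. At the transition state the angle Ir1-H1-C3 comes to 147°. The saddle-point length of O2-H4 is left out, as the method fixes it less well. And what becomes of the bonds that persist, the ketone link O2-C3 and the chelate links Ir1-N4 and Ir1-O5? O2-C3 is 1.21 Å at the start, 1.32 Å in the transition state and 1.41 Å at the end. Ir1-N4 passes from 2.14 Å at the start to 2.10 Å at the transition state and to 1.94 Å at the end. At the start Ir1-O5 is 2.05 Å, at the transition state 1.97 Å, at the end 1.97 Å.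

OrbMol v2 was fitted to ωB97M-V/def2-TZVPD, and a small network trained at that level on like steps corrected its electronic energies. What, then, does the passage cost, and where does the final form lie? Gas-phase electronic energy is meant, measured from the first minimum. The step demands a climb of 20.1 kcal/mol to the saddle point. A single conformer and arrangement of the partners was followed, and a lower one is not ruled out. Counted from the start, the final form is 4.0 kcal/mol higher, and it faces a return barrier of 16.1 kcal/mol. Zero-point energy is not part of the electronic energies, and a hydrogen moves in this step.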